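On seeing `COC(=O)C[N+:7](=[CH2:6])[O-:8].C1COC([C:3]#[CH:1])O1>>COC(=O)C[N:7]1[CH2:6][C:3](C2OCCO2)=[CH:1][O:8]1`, the forecaster thought of a five-membered ring closing in one move. As drawn, from left to right, this step is a 1,3-dipolar cycloaddition of a nitrone to an alkyne. Partner A is `[CH2:6]=[N+:7]([O-:8])CC(=O)OC`, which bears C6, N7 and O8, and partner B is `[CH:1]#[C:3]C1OCCO1`, which bears C1 and C3.

I read the drawing. C6 is a methylene end on N7. N7 carries O8 and also a methylene that leads to the ester group. C3 carries the dioxolane ring. C1 is the terminal carbon of the triple bond. Two bonds form: C6-C3 and O8-C1. C6-N7 drops to a single bond. C3-C1 ends as the double bond of the new ring. In the product, that ring holds the five atoms N7, C6, C3, C1 and O8.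

Now I follow the forecaster step by step. The forecaster judged C6 to be an open end of the dipole and mistook it for a strongly nucleophilic one, though in a nitrone the nucleophilic end is the oxygen. It reasoned that the ester group would change the dipole only weakly. It assumed that the dioxolane ring would withdraw mildly and would stay out of conjugation with the triple bond. The forecaster reasoned that the barrier would come from lost conjugation in the dipole and from bending the alkyne. It expected the start of bonding to offset part of that cost. The forecaster argued that a terminal, unactivated alkyne and a simple methylene nitrone would set the level of the barrier, and that the group on C3 would add to it. It guessed a figure for the climb above the complex of the two partners.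

For the lengths, the forecaster reasoned that the group next to C3 would hold back C6-C3. It expected O8-C1 at the terminal carbon to be slightly further on than usual for a nitrone. It concluded that the two forming distances should be nearly equal, with the carbon-carbon bond marginally the longer. The forecaster pictured the new bonds as still weak and the alkyne as still close to linear at the saddle point. It concluded that the transition state would be central.

Now I open the calculation. I start with the shape of the path. The path has a single stage. The optimised saddle point has a single imaginary frequency of 389i cm-1. C6-C3 makes up 61% of the stretching of the two forming bonds in the imaginary mode, and O8-C1 makes up 39% of the stretching of the two forming bonds in the imaginary mode.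

Next I take the carbon-carbon contact. The saddle point has C6-C3 measuring 2.21 Å at the transition state. The forecast of 2.26 Å for C6-C3 turned out 0.05 Å too long, which counts as a hit.

I move to the oxygen side. Here the structure has O8-C1 measuring 2.11 Å. The forecast of 2.18 Å for O8-C1 turned out 0.07 Å too long, which counts as a hit.

For scale, I look at the finished ring. There I find C6-C3 measuring 1.51 Å at the product end of the path and O8-C1 measuring 1.36 Å.

Now the climb. Unless the sentence names something else, read every energy as electronic energy at ωB97M-V/def2-TZVP on geometries from B3LYP-D3(BJ)/def2-SVP in the gas phase and every barrier as measured from the complex of the two partners. In the calculation, level after level on the same structures (the saddle point and the minima on both sides, from B3LYP-D3(BJ)/def2-SVP), the barrier in electronic energy above the complex of the two partners in the gas phase reads 11.7 kcal/mol at B3LYP-D3(BJ)/def2-SVP, 14.5 kcal/mol at B3LYP-D3(BJ)/def2-TZVP, 15.4 kcal/mol at M06-2X/6-311+G(d,p), 16.5 kcal/mol at ωB97X-D/def2-TZVP and 15.2 kcal/mol at ωB97M-V/def2-TZVP. The blind forecast of 17.0 kcal/mol for the barrier in electronic energy above the complex of the two partners at ωB97M-V/def2-TZVP//B3LYP-D3(BJ)/def2-SVP in the gas phase turned out 1.8 kcal/mol too high, which counts as a hit.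

I commit to that and look at the whole step. It comes with a reaction energy that comes to -51.2 kcal/mol in electronic energy between the minima at the two ends of the path at ωB97M-V/def2-TZVP//B3LYP-D3(BJ)/def2-SVP in the gas phase.

Now the electrons. The charges are IAO charges and the bond orders are of Wiberg's kind, in the IAO basis, at B3LYP-D3(BJ)/def2-SVP. I begin with the orbitals. The gap from the HOMO of partner A to the LUMO of partner B at B3LYP-D3(BJ)/def2-SVP, 6.9 eV, is larger than the gap from the HOMO of partner B to the LUMO of partner A at B3LYP-D3(BJ)/def2-SVP, 6.4 eV.

Which way does charge move? Partner A has given up 0.04 e of charge at the transition state, and partner B has taken up 0.04 e of charge at the transition state. On the oxygen I find -0.50 e on O8 at the reactant end of the path, then -0.42 e on O8 at the transition state. On the terminal carbon I find -0.18 e on C1 at the reactant end of the path, then -0.14 e on C1 at the transition state.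

How far have the bonds come? The bond order of C6-C3 at the transition state, 0.32, and that of O8-C1, 0.32, are about the same. Inside the partners I read a bond order of 1.40 for C6-N7 at the transition state, a bond order of 2.50 for C3-C1 and a bond order of 1.24 for N7-O8. C6-C3 has made 32% of its change in bond order, and O8-C1 has made 28% of its change in bond order. On average the two forming bonds stand at 30% of their change in bond order. At the transition state, C6-C3 and O8-C1 are about equally far along. The blind forecast that the transition state would be central does not hold: the transition state is early.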